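The forecaster saw the drawn structures and the list of bonds that change, and it saw no number of the calculation. The reaction as drawn is `C[OH:4].N#[C:9][C:3](N)=O>>C[O:4][C:9]#N.N[CH:3]=O`. Partner A is `C[OH:4]`, which bears O4 and H4, and partner B is `N#[C:9][C:3](N)=O`, which bears C3 and C9. Reading the two sides of the drawing, H4-C3 forms and O4-C9 forms; O4-H4 breaks and C3-C9 breaks. The cyano group thus moves from C3 to O4, and H4 moves from O4 to C3. The drawing holds no catalyst and no third molecule to relay the hydrogen. At the transition state the reacting atoms form a ring of four atoms.

The forecaster reasoned that all four bond changes must pass through that one ring, and it judged this costly. It expected the cyano group to make C9 a reasonable electrophile for O4. It also expected the amide nitrogen to ease the delivery of H4 to C3 in part. The forecaster argued, mistakenly, that H4 would have to leave O4 as something hydridic while O4 should be turning nucleophilic, when in fact a hydroxyl hydrogen is protic and can leave as a proton. It concluded that this supposed mismatch and the carbon-carbon bond to be broken would push the barrier up. It guessed a figure for the barrier from this weighing. The forecaster expected H4-C3 to be stretched at the saddle, with the hydrogen near the midpoint of its transfer. It expected O4-C9 to be the longer forming bond, because the nitrile carbon would have to bend as the oxygen approached and that bending should trail the hydrogen motion. The forecaster pictured a central saddle, with both new bonds partly formed and both old ones partly broken.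

What has to be known first is the overall form of the path. Along the path the bonds change in one stage. What motion crosses the saddle? The optimised structure has a single imaginary frequency of 1841i cm-1. Which bonds carry that motion? H4-C3 makes up 55% of the stretching of the four forming and breaking bonds in the imaginary mode, and O4-H4 makes up 44% of the stretching of the four forming and breaking bonds in the imaginary mode.

Then come the lengths, starting with the two forming bonds. For the bond that H4 makes to C3, the calculation has H4-C3 measuring 1.12 Å at the product end of the path and H4-C3 measuring 1.46 Å at the transition state. The forecast of 1.48 Å for H4-C3 was 0.02 Å too long, which counts as a hit. For the bond from O4 to C9, the optimised structure has O4-C9 measuring 1.28 Å at the product end of the path and O4-C9 measuring 1.45 Å at the transition state. On the oxygen side, the forecast of 1.85 Å for O4-C9 was 0.40 Å too long.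

What of the two bonds that break? The path opens with O4-H4 measuring 0.97 Å at the reactant end of the path and C3-C9 measuring 1.48 Å. The saddle point has O4-H4 measuring 1.21 Å at the transition state and C3-C9 measuring 1.91 Å.

Lengths give one measure, and for a second, charges are IAO charges and bond orders are Wiberg bond orders in the IAO basis, at B3LYP-D3(BJ)/def2-SVP. The bond order of H4-C3 at the transition state, 0.32, is smaller than that of O4-C9, 0.82, and the bond order of O4-H4 at the transition state, 0.42, and that of C3-C9, 0.42, are about the same. Set against the whole change of each bond, H4-C3 stands at 36% of its change in bond order at the transition state, and O4-C9 stands at 67% of its change in bond order. By this measure O4-C9 leads, so the guess that the change at the nitrile carbon would trail the hydrogen motion does not hold. For the breaking pair, O4-H4 stands at 50% of its change in bond order, and C3-C9 stands at 56% of its change in bond order. Over all four, the four forming and breaking bonds have made 52% of their change in bond order on average, with a synchronicity of 0.88 at the transition state. The blind forecast that the transition state would be central holds: this is a central transition state.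

Where has the charge gone by this point? Partner A has given up 0.32 e of charge at the transition state, and partner B has taken up 0.32 e of charge at the transition state. Which pair of frontier orbitals lies closer? The gap from the HOMO of partner A to the LUMO of partner B at B3LYP-D3(BJ)/def2-SVP, 5.6 eV, is smaller than the gap from the HOMO of partner B to the LUMO of partner A at B3LYP-D3(BJ)/def2-SVP, 9.7 eV.

The remaining question is the height of the climb, and what follows is electronic energy at ωB97M-V/def2-TZVP on geometries from B3LYP-D3(BJ)/def2-SVP in the gas phase wherever nothing else is named, with each barrier counted from the complex of the two partners. How do the two ends of the path compare? Here the calculation has a reaction energy in electronic energy between the minima at the two ends of the path at ωB97M-V/def2-TZVP//B3LYP-D3(BJ)/def2-SVP in the gas phase that comes to 4.3 kcal/mol. What does reaching the saddle cost each partner? The 29.7 kcal/mol of electronic energy to distort partner A, the 42.6 kcal/mol of electronic energy to distort partner B and the electronic interaction energy of 12.7 kcal/mol between them add up to the barrier of 85.0 kcal/mol in electronic energy above the separated molecules at B3LYP-D3(BJ)/def2-SVP in the gas phase. And from the complex? The same structures carry a 93.7 kcal/mol barrier in electronic energy above the complex of the two partners at B3LYP-D3(BJ)/def2-SVP in the gas phase. The depth of the complex is no sharp number here: in a double-zeta basis close partners borrow each other's basis functions, and that lowers both the complex and the transition state by a few kcal/mol against the separated molecules. What remains is the height at the two further levels. One comes to a 97.9 kcal/mol barrier in electronic energy above the complex of the two partners at M06-2X/def2-TZVP//B3LYP-D3(BJ)/def2-SVP in the gas phase. The other comes to a 98.1 kcal/mol barrier in electronic energy above the complex of the two partners at ωB97M-V/def2-TZVP//B3LYP-D3(BJ)/def2-SVP in the gas phase. The blind forecast of 52.0 kcal/mol for the barrier in electronic energy above the complex of the two partners at ωB97M-V/def2-TZVP//B3LYP-D3(BJ)/def2-SVP in the gas phase was 46.1 kcal/mol too low.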